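`CCOC(=O)[C:8](=[CH2:9])[CH2:1][N+:6](C)(C)[O-:7]`

C9-O7 has to form and C1-N6 has to break, and both stand in this drawing: `CCOC(=O)[C:8](=[CH2:9])[CH2:1][N+:6](C)(C)[O-:7]>>CCOC(=O)[C:8]([CH2:9][O:7][N:6](C)C)=[CH2:1]`. The step drawn here, read from left to right, is a [2,3]-Meisenheimer rearrangement of an allylic amine oxide.

Left side, for later me: the reactant is the amine oxide. N6 carries two methyl groups, O7 and C1, with a formal plus charge on N6 and a formal minus charge on O7. C1 is a methylene that joins N6 to C8. C8 is an alkene carbon, double-bonded to C9, and C9 is a methylene end with nothing but hydrogens beyond that double bond. The ethyl ester group stands on C8 on both sides of the arrow. Right side: the product carries no formal charges. N6 is a neutral nitrogen with its two methyl groups and O7, and O7 is a neutral oxygen with a single bond to each of its two neighbours, N6 and C9. C9 is now a methylene that joins O7 to C8. C8-C1 rises to a double bond and C9-C8 drops to a single bond. C1 has become the methylene end of the product's alkene, with hydrogens as its only other partners.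

A reaction energy is the difference between the reactant and the product, each at its lowest located minimum; the comparison is of electronic energies in the gas phase; both levels are run on one set of geometries, from B3LYP-D3(BJ)/def2-SVP. At B3LYP-D3(BJ)/def2-SVP this step's reaction energy is -13.6 kcal/mol; at B3LYP-D3(BJ)/def2-TZVP it is -9.9 kcal/mol: a shift of +3.7 kcal/mol. For this class (33 counted steps), the shift has its median at +3.7 kcal/mol; +2.6 kcal/mol to +4.3 kcal/mol holds eight of ten; this step, one of those counted, lies inside that span. With a further step of this class in hand, add 3.7 kcal/mol to the value at B3LYP-D3(BJ)/def2-SVP, and the result estimates that step's reaction energy at B3LYP-D3(BJ)/def2-TZVP, allowing 1.1 kcal/mol (how far that span reaches from its median); what the margin covers is the shift's spread among the counted steps, not the error of either level. Worked on this step, -13.6 kcal/mol plus 3.7 kcal/mol makes -9.9 kcal/mol: the value at B3LYP-D3(BJ)/def2-TZVP, to the tenth.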